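`C[CH2:6][CH:2](N)[NH:1][CH:5](N)N`

Two carbons flank the nitrogen N1 in the reactant `C[CH2:6][CH:2](N)[NH:1][CH:5](N)N`: C2 bears one amino group, one hydrogen and an ethyl group, whose methylene carbon is C6, while C5 bears two amino groups and the hydrogen H5. N1 carries one hydrogen of its own. The reaction as drawn, with labels on the reacting atoms, is `C[CH2:6][CH:2](N)[NH:1][CH:5](N)N>>N[C-:5](N)/[NH+:1]=[CH:2]/N.C[CH3:6]`. A class means here the same pattern of bonds that form, break or change their order, between the same elements; its members are steps of two public data sets, computed anew. The reactant is an open chain of four carbons and four nitrogens, with no ring and no formal charge. Two bonds break in this step. C5-H5 breaks, which takes H5 away from the carbon that holds the two amino groups, and C2-C6 breaks, which detaches the ethyl group from C2. One bond forms: C6-H5, between the methylene carbon of that ethyl group and the hydrogen that C5 held. In the drawn reactant, C5 and C6 are linked through N1 and C2, so H5 passes between two carbons that stand three bonds apart. The ethyl group and H5 leave as ethane, `CC`. The other product, `N/[CH:2]=[NH+:1]/[C-:5](N)N`, has a new double bond between N1 and C2, a formal positive charge on N1 and a formal negative charge on C5, and these two charges leave it neutral overall. C5 now bears its two amino groups and N1, with a lone pair in place of H5, while C2 bears its amino group, its hydrogen and N1.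
Electronic energies in the gas phase, barriers from the minimum at the reactant end of the path; both levels on geometries from B3LYP-D3(BJ)/def2-SVP. This step's barrier is 81.4 kcal/mol at M06-2X/def2-TZVP and 81.6 kcal/mol at ωB97M-V/def2-TZVP: it moves by +0.2 kcal/mol. For that change the class's median is +0.3 kcal/mol over 48 steps computed alike; eight of ten lie between -0.4 kcal/mol and +1.1 kcal/mol; this step lies inside that span. Between M06-2X/def2-TZVP and ωB97M-V/def2-TZVP the class's median move is small, +0.3 kcal/mol: on a next step of this class computed alike it is the allowance that counts: 0.8 kcal/mol around the barrier at M06-2X/def2-TZVP with the median added, as in eight of ten or more of these steps. For this step the sum is 81.7 kcal/mol and the barrier at ωB97M-V/def2-TZVP 81.6 kcal/mol: 0.1 kcal/mol apart, within the allowance; taken as it is, the barrier at M06-2X/def2-TZVP misses that at ωB97M-V/def2-TZVP by 0.2 kcal/mol; this step is itself among the 48 steps counted.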